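The forecaster thought of a diene and a carbonyl partner on seeing `C[C:5]1=[CH:4]C[CH:6]=[CH:9]1.CC(=O)OC[CH:7]=[O:3]>>CC(=O)OC[C@@H:7]1[C@@H:6]2C[C@@H:4]([C:5](C)=[CH:9]2)[O:3]1`. The step drawn here, read from left to right, is a hetero-Diels-Alder reaction of a diene with a heterodienophile. Partner A is `C[C:5]1=[CH:4]C[CH:6]=[CH:9]1`, which bears C4, C5, C6 and C9, and partner B is `CC(=O)OC[CH:7]=[O:3]`, which bears O3 and C7.

Reading the drawing atom by atom, for my own later use. The five-membered ring of partner A carries two double bonds, one between C4 and C5 and one between C6 and C9. C5 bears the methyl group, a single bond joins C5 to C9, and a ring methylene links C4 to C6. So the two ends of the diene are C4 and C6. Partner B is an aldehyde: C7 carries the double bond to O3 and also bears the acetoxymethyl group, and the ester group at its far end stays as drawn. Two bonds form, C6-C7 and C4-O3. C7-O3 drops to a single bond, C5-C4 and C6-C9 each drop to a single bond, and C9-C5 rises to a double bond. The new ring of six atoms runs through C4, C5, C9, C6, C7 and O3, and the ring methylene ends up bridging C4 and C6.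

From these structures the forecaster reasoned that an aldehyde carbonyl without a Lewis acid would be a poor partner, even for a reactive ring diene. The forecaster judged that this would show in the barrier, and it guessed a figure for it. On the forming bonds, the forecaster reasoned that C6 would attack the electrophilic carbon C7. It reasoned that O3 would close onto C4 only once charge had built up on it. The forecaster expected C6-C7 to be the shorter of the two at the transition state, and it expected C4-O3 to lag. The forecaster argued that neither bond would be close to its final length at that point, and that the reactants would have lost their double-bond character only in part. It concluded that the transition state would be early.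

Now to the calculation. The level is M06-2X/def2-TZVP//B3LYP-D3(BJ)/def2-SVP in the gas phase, the energies are given in enthalpy and a barrier is counted from the separated molecules, unless something else is named. The transition state computed for this step is the exo one; the endo one lies lower in energy. Start with the two ends of the step, where the calculation has a reaction energy of -8.9 kcal/mol at M06-2X/def2-TZVP//B3LYP-D3(BJ)/def2-SVP in the gas phase, in enthalpy, between the separate, relaxed molecules of the two sides. Then the climb to the saddle point. One figure for it is a barrier of 15.9 kcal/mol at B3LYP-D3(BJ)/def2-SVP in the gas phase, in electronic energy, above the separated molecules. The figure these notes care about comes out as a barrier of 22.4 kcal/mol at M06-2X/def2-TZVP//B3LYP-D3(BJ)/def2-SVP in the gas phase, in enthalpy, above the separated molecules. The blind forecast of 22.0 kcal/mol for the barrier in enthalpy above the separated molecules at M06-2X/def2-TZVP//B3LYP-D3(BJ)/def2-SVP in the gas phase turned out 0.4 kcal/mol too low, which counts as a hit.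

Geometry next, bond by bond, taking the carbon-carbon bond between C6 and C7. The optimised structure has C6-C7 at 1.98 Å at the transition state. The forecast of 2.02 Å for C6-C7 turned out 0.04 Å too long, which counts as a hit. For scale, the path ends with C6-C7 at 1.56 Å at the product end of the path. Over to the carbon-oxygen bond between C4 and O3, where the saddle point has C4-O3 at 2.12 Å at the transition state. The forecast of 2.30 Å for C4-O3 turned out 0.18 Å too long. Its counterpart at the end of the path is C4-O3 at 1.46 Å at the product end of the path.

What does it take to deform each partner into that geometry? Both partners pay for it. The electronic distortion energy of partner A at B3LYP-D3(BJ)/def2-SVP in the gas phase, 22.9 kcal/mol, is larger than that of partner B, 18.8 kcal/mol. Against that cost stands an electronic interaction energy of -25.7 kcal/mol between the two distorted partners at the transition state at B3LYP-D3(BJ)/def2-SVP in the gas phase.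

Bond orders now. By bond order is meant the Wiberg bond order in the IAO basis, by charge the IAO charge, at B3LYP-D3(BJ)/def2-SVP. Take the forming pair: the bond order of C6-C7 at the transition state, 0.51, is larger than that of C4-O3, 0.32. Measured against the change each one has to make, C6-C7 stands at 53% of its change in bond order at the transition state, and C4-O3 stands at 35% of its change in bond order. The carbonyl bond of partner B shows a C7-O3 bond order of 1.40. Around the diene ring the structure has a C9-C5 bond order of 1.44, a C6-C9 bond order of 1.32 and a C5-C4 bond order of 1.39. One number for the forming pair is a synchronicity of 0.79 at the transition state. The path has a single stage. On average the two forming bonds stand at 44% of their change in bond order at the transition state. The blind forecast that the transition state would be early does not hold: the transition state is central.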